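Groups first. In the azide `FC(F)(F)c1ccc([N:5]=[N+:2]=[N-:1])cc1`, N5 carries a benzene ring, and that ring has a trifluoromethyl group para to N5. N2 is the central nitrogen, with the formal positive charge. N1 is the terminal nitrogen, with the formal negative charge, and it has no substituent. So the only group on the azide chain is the aryl group on N5, and the trifluoromethyl group stands on the ring, on none of the reacting atoms.

The alkyne is `CC[C:9]#[C:3]C`. C3 and C9 are the two carbons of the triple bond. C3 carries a methyl group and C9 an ethyl group, so neither alkyne carbon has a hydrogen on it.

What happens at these atoms: two bonds form, N5-C3 and N1-C9, and they join the two molecules at both ends of the azide chain. In the same step, C3-C9, N5-N2 and N2-N1 each go down in bond order. All three remain as bonds of the new ring.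

The product is the triazole `CC[c:9]1[n:1][n:2][n:5](-c2ccc(C(F)(F)F)cc2)[c:3]1C`. Its five-membered ring runs N5, N2, N1, C9, C3 and back to N5, so it has three nitrogens in a row and two carbons side by side. The aryl group stays on N5, with the trifluoromethyl group still para to that nitrogen. The methyl group stays on C3, the ring neighbour of N5. The ethyl group stays on C9, the ring neighbour of N1. N2 and N1 carry no substituent in the product, and every ring position that can hold a group, N5, C3 and C9, holds one.

As drawn, this reaction is a 1,3-dipolar cycloaddition of an azide to an alkyne; a card of that class is counted over 56 such reactions that we have computed ourselves, each with a path that joins its two ends; all of them pair an azide with an internal alkyne or ethyne. At ωB97M-V/def2-TZVP//B3LYP-D3(BJ)/def2-SVP in the gas phase, all energies are electronic; a barrier counts from the separated molecules. On the card the middle eight tenths of the barriers run from 15.1 kcal/mol to 21.6 kcal/mol, around a median of 20.0 kcal/mol. How far such an estimate carries, the members show: left out in turn and given the median of the others, they are missed by 2.0 kcal/mol on the mean; for 75% of them the estimate lies within two kcal/mol. This reaction's own estimate, made without it, is 19.9 kcal/mol. The barrier from the calculation itself is 20.3 kcal/mol. This barrier lies inside the span in which eight of ten of the card's barriers lie. The estimate is 0.4 kcal/mol too low; this miss is smaller than the card's mean error, 2.0 kcal/mol. At the saddle point, for N5-C3 the card's middle eight tenths run from 2.15 Å to 2.30 Å, the card's estimate is 2.23 Å, the calculated length 2.33 Å; for N1-C9 the card's middle eight tenths run from 2.12 Å to 2.25 Å, the card's estimate is 2.16 Å, the calculated length 2.07 Å. Judged by how far the bond changes have come, the transition state is early.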